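`C[N-:3][N+:9]#[C:7]C(F)(F)F.O=[N+]([O-])c1cccc(C[C:2]#[CH:6])c1`

The ring in which the bonds change holds five atoms, N3, N9 and C7 from one molecule and C2 and C6 from the other, and the reaction as drawn is `C[N-:3][N+:9]#[C:7]C(F)(F)F.O=[N+]([O-])c1cccc(C[C:2]#[CH:6])c1>>C[n:3]1[n:9][c:7](C(F)(F)F)[cH:6][c:2]1Cc1cccc([N+](=O)[O-])c1`. The first molecule is a short chain of three heavy atoms with a group at each end. N3 carries the negative formal charge and a methyl group. N9 stands in the middle with the positive formal charge and is joined to C7 by a triple bond. C7 bears a trifluoromethyl group. The second molecule is a nitrobenzene with a side chain. A methylene group links the benzene ring to C2, at the position meta to the nitro group, and C2 is joined by a triple bond to C6, the end carbon, which bears one hydrogen. Two bonds form: C7-C6 joins the carbon with the trifluoromethyl group to the end carbon, and N3-C2 joins the nitrogen with the methyl group to the carbon with the methylene group. No bond breaks. These two links close a new ring, and N3 and N9 end up with no formal charge. For this reaction's class there is a card (a summary in numbers, counted over reactions of one class), made from 31 reactions that we computed ourselves; as drawn, each is a 1,3-dipolar cycloaddition of a nitrile imine to an alkyne; they all pair a nitrile imine with a terminal alkyne; for each the path counted is the one that bonds the substituted carbon of the alkyne to the nitrogen end of the dipole; each holds 17 to 23 non-hydrogen atoms in all. All energies here are electronic, at ωB97M-V/def2-TZVP//B3LYP-D3(BJ)/def2-SVP in the gas phase, and a barrier is measured from the separated molecules. Eight of ten barriers of the card lie between 1.7 kcal/mol and 7.0 kcal/mol; the median is 3.2 kcal/mol. Estimating each member by the median of all the others gives a mean absolute error of 2.1 kcal/mol, and 55% of the members come out within two kcal/mol. Made without this reaction, the estimate is 3.2 kcal/mol. The barrier that the calculation finds for this reaction is 7.5 kcal/mol. Of the card's barriers eight in ten fill a range, and this one lies over its upper end. By 4.3 kcal/mol the estimate is too low: a miss larger than the card's mean error, 2.1 kcal/mol. At the saddle point, in eight of ten of the card's reactions C7-C6 measures between 2.26 Å and 2.34 Å; the card's estimate is 2.30 Å, the calculated length 2.19 Å; in eight of ten of the card's reactions N3-C2 measures between 2.55 Å and 2.81 Å; the card's estimate is 2.68 Å, the calculated length 2.67 Å.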